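Reading `C/[N:5]=[CH:9]/[CH-:4][N+:8]#[C:3]c1ccc(C(F)(F)F)cc1>>C[n:5]1[cH:9][cH:4][n:8][c:3]1-c1ccc(C(F)(F)F)cc1`, the bond to be made is C3-N5, and no bond has to be broken outright. The step drawn here, read from left to right, is a ring closure of a C-imidoyl nitrile ylide to an imidazole.

On the left stands an open-chain molecule with two opposite formal charges: C4 carries the negative charge and N8 the positive one. Along the chain, N5 is double-bonded to C9, C9 is singly bonded to C4, C4 is singly bonded to N8, and N8 is triple-bonded to C3. N5 and C3 stand at the two ends of this stretch of five atoms. N5 carries a methyl group. C3 carries a benzene ring, and that ring has a trifluoromethyl group para to C3. C9 and C4 each hold one hydrogen.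

On the right stands a neutral molecule, an imidazole: a five-membered ring with two nitrogens. In the product, N5 is bonded to three carbons: the methyl carbon, C9 and C3. N8 is bonded to C4 and C3 and carries no formal charge. With the ring drawn in localised bonds, C9-N5 drops to a single bond, C4-C9 rises to a double bond, and C3-N8 is double where the left side has it triple.

By reaction energy is meant the difference between the reactant and the product, each at its lowest located minimum; both levels are run on one set of geometries, from B3LYP-D3(BJ)/def2-SVP; electronic energies in the gas phase are used throughout. At B3LYP-D3(BJ)/def2-SVP this step's reaction energy is -58.7 kcal/mol; at ωB97M-V/def2-TZVP it is -66.6 kcal/mol: a shift of -7.9 kcal/mol. Among the 77 steps counted for this class, the median shift is -7.2 kcal/mol and eight of ten fall between -8.3 kcal/mol and -6.1 kcal/mol; among those counted, this step lies inside that span. For a further step in this class, take 7.2 kcal/mol off its reaction energy at B3LYP-D3(BJ)/def2-SVP to estimate the one at ωB97M-V/def2-TZVP, give or take 1.1 kcal/mol (how far that span reaches from its median); what the margin covers is the shift's spread among the counted steps, not the error of either level. This step by the rule: -58.7 kcal/mol less 7.2 kcal/mol comes to -65.9 kcal/mol; at ωB97M-V/def2-TZVP the calculation gives -66.6 kcal/mol; the difference, 0.7 kcal/mol, is inside the margin; taken over unchanged, the value at B3LYP-D3(BJ)/def2-SVP would lie 7.9 kcal/mol from the one at ωB97M-V/def2-TZVP.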